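Let us start with what the forecaster had on the board and what it lacked. It had the two drawn structures, the list of bonds that change, the level and the medium. It had no energy, no length and no bond order from the calculation.

The reactant is `C/[N:1]=[C:3](N)/[N:2]=[C:5](/C)[C:9]#N`. The chain runs from N1 over C3 and N2 to C5; N1 bears a methyl group, C3 an amino group, and C5 a methyl group and the cyano carbon C9. The product is `C[N:1]([C:9]#N)[C:3](N)=[N+:2]=[C-:5]C`. Reading one drawing against the other, C5-C9 breaks and N1-C9 forms, so the cyano group moves from one end of the chain to the other. The product is drawn with a positive formal charge on N2 and a negative one on C5.

Now the reasoning from the drawings alone. The forecaster reasoned that the product, with its formal charges and cumulated double bonds, should lie above the conjugated reactant in energy. It thought that the strong bond from C5 to the cyano carbon would have to be largely broken before the weaker new bond to nitrogen could pay anything back. The forecaster concluded that the barrier would be high. It expected a late transition state, with the new bond to N1 already fairly short and the old bond to C5 clearly stretched.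

We turn to the geometry of the saddle point. In the reactant minimum we find C5-C9 at 1.46 Å at the reactant end of the path. For the bond that is being made, the optimised saddle point has N1-C9 at 1.37 Å at the transition state. On this length, the forecast of 1.82 Å for N1-C9 is 0.45 Å longer than the calculated value. For reference, the same contact stands as N1-C9 at 1.34 Å at the product end of the path. The other contact of the cyano carbon comes out as C5-C9 at 2.49 Å at the transition state. The forecast of 2.20 Å for C5-C9 is 0.29 Å shorter than the calculated value. The saddle point carries a single imaginary frequency of 337i cm-1, and within that mode C5-C9 makes up 99% of the stretching of the two forming and breaking bonds in the imaginary mode.

How far have the two bonds come? A word on terms: by bond order is meant the Wiberg bond order in the IAO basis, by charge the IAO charge, at B3LYP-D3(BJ)/def2-SVP. By that count, N1-C9 has covered 93% of the way to its product bond order at the transition state, and C5-C9 has covered 87% of the way to its product bond order. Averaged, the two forming and breaking bonds have made 90% of their change in bond order on average. As to where the saddle point lies on the path, the blind forecast that the transition state would be late holds: the transition state is late.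

The charges along the way can be set down in pairs. On the carbon that gives up the cyano group we have 0.18 e on C5 at the reactant end of the path and -0.09 e on C5 at the transition state. On the nitrogen that takes it up the calculation puts -0.36 e on N1 at the reactant end of the path and -0.14 e on N1 at the transition state.

What remains is the energy, and we fix the convention: energies are given in electronic energy at ωB97M-V/def2-TZVP//B3LYP-D3(BJ)/def2-SVP in the gas phase, unless something else is named, and a barrier is counted from the minimum at the reactant end of the path. Between the two ends, the computed profile shows a reaction energy in electronic energy between the minima at the two ends of the path at ωB97M-V/def2-TZVP//B3LYP-D3(BJ)/def2-SVP in the gas phase that comes to 49.6 kcal/mol. The climb to the saddle point is a 57.6 kcal/mol barrier in electronic energy above the minimum at the reactant end of the path at ωB97M-V/def2-TZVP//B3LYP-D3(BJ)/def2-SVP in the gas phase. Set against this height, the blind forecast of 41.0 kcal/mol for the barrier in electronic energy above the minimum at the reactant end of the path at ωB97M-V/def2-TZVP//B3LYP-D3(BJ)/def2-SVP in the gas phase lies 16.6 kcal/mol under the calculated value.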